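Reading `Fc1ccccc1[C:7]#[CH:6].C[S:5][OH:3]>>C[S@:5](/[CH:6]=[CH:7]/c1ccccc1F)=[O:3]` from left to right, C7-H3 and C6-S5 have to form and O3-H3 has to break. The step drawn here, read from left to right, is a syn addition of a sulfenic acid to an alkyne over five centres, giving the vinyl sulfoxide. Partner A is `[CH:6]#[C:7]c1ccccc1F`, which bears C6 and C7, and partner B is `C[S:5][OH:3]`, which bears O3, H3 and S5. C7 carries a benzene ring with fluorine on the neighbouring ring carbon, C6 carries one hydrogen, and S5 carries a methyl group. C7-C6 is drawn triple in partner A and double in the product. The sulfur-oxygen link is drawn single in partner B and double in the product. In the drawn product, S5 and H3 stand on the same side of C7-C6.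

Three bonds are in play on one hydrogen, one sulfur and the two alkyne carbons. How long are they at the saddle point? The optimised structure has C7-H3 at 1.52 Å and C6-S5 at 2.30 Å and O3-H3 at 1.12 Å at the transition state. Charges are IAO charges and bond orders are Wiberg bond orders in the IAO basis, at B3LYP-D3(BJ)/def2-SVP. Which of the two new bonds has come further? The bond order of C7-H3 at the transition state, 0.30, is smaller than that of C6-S5, 0.43, and C6-S5 is further along than C7-H3 at the transition state. In numbers, C6-S5 has made 49% of its change in bond order at the transition state, and C7-H3 has made 33% of its change in bond order. What happens to H3 as it moves between O3 and C7? O3-H3 has made 34% of its change in bond order, O3-H3 and C7-H3 are about equally far along at the transition state, and along the path O3-H3 and C7-H3 change together. Where does the saddle point lie between the two ends? On average the three forming and breaking bonds stand at 38% of their change in bond order at the transition state, and this is an early transition state. Over the whole path, the path runs in one stage.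

Which partner gives electrons on the way there? Partner B has given up 0.22 e of charge at the transition state, and partner A has taken up 0.22 e of charge at the transition state. At the sulfur, the calculation moves from 0.33 e on S5 at the reactant end of the path to 0.65 e on S5 at the transition state. Among the frontier orbitals, the gap from the HOMO of partner A to the LUMO of partner B at B3LYP-D3(BJ)/def2-SVP, 6.6 eV, is larger than the gap from the HOMO of partner B to the LUMO of partner A at B3LYP-D3(BJ)/def2-SVP, 4.8 eV.

Energies come next, beginning with the price of bending each partner into shape. The setting, unless another is named: free energy (harmonic, 1 atm), ωB97M-V/def2-TZVP//B3LYP-D3(BJ)/def2-SVP, the gas phase, with a barrier measured from the separated molecules. The electronic distortion energy of partner A at B3LYP-D3(BJ)/def2-SVP in the gas phase, 20.2 kcal/mol, is larger than that of partner B, 14.6 kcal/mol. Once the two partners stand in that geometry, the calculation has an electronic interaction energy of -26.1 kcal/mol between the two distorted partners at the transition state at B3LYP-D3(BJ)/def2-SVP in the gas phase.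

How high is the climb from the separated molecules? The computed answer is a 24.9 kcal/mol barrier in free energy (harmonic, 1 atm) above the separated molecules at ωB97M-V/def2-TZVP//B3LYP-D3(BJ)/def2-SVP in the gas phase. And where does the step end? The vinyl sulfoxide lies at a -17.0 kcal/mol reaction energy in free energy (harmonic, 1 atm) between the separate, relaxed molecules of the two sides at ωB97M-V/def2-TZVP//B3LYP-D3(BJ)/def2-SVP in the gas phase.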